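`N[CH:9]([CH3:8])[CH:2](O)[CH:7]=[CH2:4]`

The bonds of this step change within a ring of six atoms at the saddle point: H8, C8, C9, C2, C7 and C4. The starting molecule is `N[CH:9]([CH3:8])[CH:2](O)[CH:7]=[CH2:4]`. Its methyl carbon C8 carries H8 and is joined to C9, the carbon that bears the amino group. C9 is joined to C2, the carbon that bears the hydroxyl group, and C2 holds the vinyl group made of C7 and C4.

The drawn structures fix what has to happen. C8-H8 breaks and C4-H8 forms, so the hydrogen passes from the methyl group to the terminal carbon of the vinyl group. C2-C9 breaks, and the molecule divides into two fragments. C9-C8 rises to a double bond in the fragment that keeps the amino group, `C=CN`. C2-C7 rises to a double bond and C7-C4 drops to a single bond in the fragment that keeps the hydroxyl group, `C/C=C\O`.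

The saddle point and the minima on both sides of it were optimised at B3LYP-D3(BJ)/def2-SVP in the gas phase; every other level enters as a single point on those geometries. Two questions are open. How high is the barrier of this fragmentation at the level of the geometries? By how much does the number move when the level is changed and the geometries are kept?

A convention comes ahead of the energies: unless something else is named, an energy here is an electronic energy at B3LYP-D3(BJ)/def2-SVP in the gas phase, and a barrier is counted from the minimum at the reactant end of the path. For the barrier, on the geometries optimised at B3LYP-D3(BJ)/def2-SVP, the saddle point's and those of the minima on both sides, the barrier in electronic energy above the minimum at the reactant end of the path in the gas phase comes to 47.2 kcal/mol at B3LYP-D3(BJ)/def2-SVP, 48.3 kcal/mol at B3LYP/def2-SVP and 57.3 kcal/mol at ωB97M-V/def2-TZVP.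

The reaction energies are a separate matter. The level of the geometries yields a reaction energy of 7.6 kcal/mol in electronic energy between the minima at the two ends of the path at B3LYP-D3(BJ)/def2-SVP in the gas phase. The second level in the same order returns a reaction energy of 6.3 kcal/mol in electronic energy between the minima at the two ends of the path at B3LYP/def2-SVP//B3LYP-D3(BJ)/def2-SVP in the gas phase. The third level returns a reaction energy of 11.2 kcal/mol in electronic energy between the minima at the two ends of the path at ωB97M-V/def2-TZVP//B3LYP-D3(BJ)/def2-SVP in the gas phase.

There remain the shifts of the barrier against the level of the geometries, for this one saddle point only. In the calculation, going from B3LYP-D3(BJ)/def2-SVP to B3LYP/def2-SVP//B3LYP-D3(BJ)/def2-SVP, in electronic energy in the gas phase, raises the barrier, counted from the minimum at the reactant end of the path, by 1.1 kcal/mol. For the remaining level, going from B3LYP-D3(BJ)/def2-SVP to ωB97M-V/def2-TZVP//B3LYP-D3(BJ)/def2-SVP, in electronic energy in the gas phase, raises the barrier, counted from the minimum at the reactant end of the path, by 10.1 kcal/mol.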